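`C[C:1](C)=[N+:9](c1ccc(Br)cc1)[BH3-:3]`

Two methyl groups sit on C1, and C1 is joined to N9 by a double bond. N9 carries a phenyl ring with a bromine atom at the para position, and it carries B3 as well. B3 holds three hydrogens, and H3 is one of them; C1 holds none. The reaction as drawn is `C[C:1](C)=[N+:9](c1ccc(Br)cc1)[BH3-:3]>>C[CH:1](C)[N:9](c1ccc(Br)cc1)[BH2:3]`. The starting molecule is the imine of acetone and para-bromoaniline, with a borane bound through its boron to the imine nitrogen. The drawing puts a formal positive charge on N9 and a formal negative charge on B3. Both C1 and B3 are direct neighbours of N9, so the hydrogen travels from one neighbour of N9 to the other. In this step B3-H3 breaks, the new bond H3-C1 forms, and C1-N9 drops to a single bond. The product is a neutral aminoborane with no formal charges: C1, now bearing the former H3, is the central carbon of an isopropyl group on N9, and B3 bears two hydrogens.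

For this reaction's class there is a card (the numbers of one class's reactions, counted together), made from 57 reactions that we computed ourselves; as drawn, each is a hydride shift from boron to carbon in the Lewis adduct of a borane and an imine; all of them start from the adduct of borane, dimethylborane, or another borane with a hydrogen on boron, and the N-methylimine of cyclobutanone, an imine of formaldehyde, an imine of acetone, or an N-methyl ketimine with two identical carbon groups on the imine carbon, and have their barrier counted from that adduct, not from the free reactants. A barrier counts from the minimum at the reactant end of the path; all energies are electronic, at ωB97M-V/def2-TZVP//B3LYP-D3(BJ)/def2-SVP in the gas phase. Half of the card's barriers lie under 25.1 kcal/mol, half over it; the middle eight tenths reach from 20.9 kcal/mol to 28.8 kcal/mol. With each member left out in turn, the median of the others misses its barrier by 2.6 kcal/mol on the mean and comes within two kcal/mol for 49% of them. Without this reaction in the count the card's median, its estimate, is 25.0 kcal/mol. Computed for this reaction itself, the barrier is 25.3 kcal/mol. This barrier lies inside the span in which eight of ten of the card's barriers lie. The estimate is 0.3 kcal/mol too low; this miss is smaller than the card's mean error, 2.6 kcal/mol. At the saddle point, for H3-C1 eight of ten of the card's reactions have 1.88 Å to 1.99 Å, the card estimates 1.92 Å, and the calculation gives 1.96 Å; for B3-H3 eight of ten of the card's reactions have 1.25 Å to 1.27 Å, the card estimates 1.26 Å, and the calculation gives 1.26 Å.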